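What could the forecaster see, and what not? It saw the drawn structures, the list of bonds that change, the level, the medium and the question asked, and it saw no number of the calculation. The reaction as drawn is `C[C@:2]12C[C@H](C(F)(F)F)[C@H:6]([N:1]=[N:4]1)[N:5]=[N:9]2>>C[C:2]1=[N:4][N:1]=[CH:6][C@@H](C(F)(F)F)C1.[N:5]#[N:9]`. The step drawn here, read from left to right, is a retro-Diels-Alder loss of dinitrogen from the bicyclic adduct of an azine and an alkene.

Read the cage atom by atom. C2 carries a methyl group and C6 a hydrogen. The two bridgehead carbons are joined by the bridge N1-N4, by the bridge N9-N5 and by a two-carbon bridge that bears the trifluoromethyl group on the carbon next to C6. Two bonds break, C2-N9 and N5-C6. The pair N5 and N9 leaves as dinitrogen, C2-N4 and C6-N1 rise to double bonds, N1-N4 drops to a single bond, and a six-membered ring stays behind.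

The forecaster reasoned that a very stable triple-bonded fragment and two new carbon-nitrogen double bonds would make the step strongly exothermic. It concluded that the saddle point should come early. The forecaster expected the methyl group to ease positive character on C2, so C2-N9 should be the longer breaking bond at the saddle point. The trifluoromethyl group was expected to disfavour positive character on C6 and to keep N5-C6 tighter. The forecaster reasoned that extrusion from such a cage should be facile; it expected a barrier below that of losing dinitrogen from a saturated bicyclic azo compound. It guessed one figure for the barrier and one for each breaking bond.

A sceptic begins with geometry. What has to be known is how far the bond on C2 stretches, and the optimised structures give C2-N9 measuring 1.48 Å at the reactant end of the path and C2-N9 measuring 1.82 Å at the transition state. The forecast of 2.05 Å for C2-N9 was 0.23 Å too long. The bond on C6 needs its own check, and here the structures give N5-C6 measuring 1.48 Å at the reactant end of the path and N5-C6 measuring 1.80 Å at the transition state. The forecast of 1.95 Å for N5-C6 was 0.15 Å too long, which counts as a hit. Side by side, C2-N9 at the transition state, 1.82 Å, and N5-C6, 1.80 Å, are about the same.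

Lengths alone leave a question open: how much bonding remains in those stretched links? By bond order is meant the Wiberg bond order in the IAO basis, by charge the IAO charge, at B3LYP-D3(BJ)/def2-SVP. The calculation finds a bond order of 0.55 for C2-N9 at the transition state and a bond order of 0.58 for N5-C6. The departing pair of nitrogens has a bond order of 2.34 for N9-N5, and the ring that stays has a bond order of 1.25 for C2-N4, a bond order of 1.28 for C6-N1 and a bond order of 1.55 for N1-N4.

Where on the path does that place the saddle point? C2-N9 has covered 43% of the way to its product bond order, and N5-C6 has covered 41% of the way to its product bond order. C2-N9 and N5-C6 are about equally far along at the transition state, and along the path C2-N9 and N5-C6 change together. On average the two breaking bonds stand at 42% of their change in bond order at the transition state. The blind forecast that the transition state would be early does not hold: the transition state is central. Is there any intermediate to ask about? The path has a single stage.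

Only now does an energy enter the question. Energies are given in electronic energy at ωB97M-V/def2-TZVP//B3LYP-D3(BJ)/def2-SVP in the gas phase, unless something else is named, and a barrier is counted from the minimum at the reactant end of the path. The energy of the whole step comes next, and the calculation finds a reaction energy of -39.2 kcal/mol in electronic energy between the minima at the two ends of the path at ωB97M-V/def2-TZVP//B3LYP-D3(BJ)/def2-SVP in the gas phase. Could a surrounding medium move the climb? Going from the gas phase to the SMD (solvation model based on density) continuum model of acetonitrile at B3LYP-D3(BJ)/def2-SVP, in electronic energy, moves the barrier, counted from the reactant at its lowest located minimum, by 0.5 kcal/mol, which counts as about the same. For the other medium, going from the gas phase to the SMD (solvation model based on density) continuum model of toluene at B3LYP-D3(BJ)/def2-SVP, in electronic energy, moves the barrier, counted from the reactant at its lowest located minimum, by 0.4 kcal/mol, which counts as about the same. And how much of the climb depends on the method chosen? Keeping the structures of the saddle point and of the minima on both sides as B3LYP-D3(BJ)/def2-SVP gave them, the barrier in electronic energy above the minimum at the reactant end of the path in the gas phase is 9.3 kcal/mol at B3LYP-D3(BJ)/def2-SVP, 8.9 kcal/mol at B3LYP/6-31G(d), 13.5 kcal/mol at ωB97X-D/def2-SVP, 12.2 kcal/mol at ωB97X-D/def2-TZVP and 12.0 kcal/mol at ωB97M-V/def2-TZVP. The blind forecast of 17.0 kcal/mol for the barrier in electronic energy above the minimum at the reactant end of the path at ωB97M-V/def2-TZVP//B3LYP-D3(BJ)/def2-SVP in the gas phase was 5.0 kcal/mol too high.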